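Bonds to make and break, by label, starting from the drawing: `CO[C:1]([N-:6][N+:2]#[C:3]C)=[O:5]>>CO[c:1]1[n:6][n:2][c:3](C)[o:5]1`. The step drawn here, read from left to right, is a ring closure of an N-acyl nitrile imine to a 1,3,4-oxadiazole. The ring closes through the carbonyl oxygen of the alkoxycarbonyl group on nitrogen, not through that group's alkoxy oxygen. The one new bond is C3-O5, and no bond is drawn as breaking. The left side is an open chain: C3 carries a methyl group and a triple bond to N2, N2 has the formal plus charge, and the neighbouring N6 has the formal minus charge. N6 is joined to C1, the carbonyl carbon, which is double-bonded to O5 and also carries a methoxy group. Closing C3-O5 gives a neutral five-membered ring of C1, N6, N2, C3 and O5, with both formal charges gone. C1-O5 drops to a single bond, N6-C1 rises to a double bond, and C3-N2 drops to a double bond. Each barrier stands above the reactant at its lowest located minimum; barriers are told in electronic energy, at B3LYP-D3(BJ)/def2-SVP; the geometries are those optimised in the gas phase, and a solvent model enters by single-point energies on them. This step's barrier stands at 11.8 kcal/mol in the gas phase and at 13.6 kcal/mol in a conductor-like polarizable continuum model of acetonitrile, and the shift is +1.8 kcal/mol. Taking the 134 counted steps of the class together, the same change of medium shifts the barrier by +1.5 kcal/mol in the median, and by +0.6 kcal/mol to +1.9 kcal/mol in eight of ten; this step, itself counted, lies within that span. With a further step of the class in view, its barrier in the gas phase plus 1.5 kcal/mol stands for the one in the conductor-like model of acetonitrile, the margin being 0.9 kcal/mol (so far does the span reach from its median); that margin is on the change of medium alone; the margin of this class is larger than half of its median shift (0.9 kcal/mol against 1.5 kcal/mol): in eight of ten counted steps the barrier shifts the same way, by +0.6 kcal/mol at one end and +1.9 kcal/mol at the other. On the present step 11.8 kcal/mol plus 1.5 kcal/mol comes out at 13.3 kcal/mol, and the calculation in the conductor-like model of acetonitrile has 13.6 kcal/mol, so that 0.3 kcal/mol lies between the two, inside the margin; had nothing been added, 1.8 kcal/mol would lie between the two.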